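`CC[CH:2]=[N+:4]=[N-:9].C[C:5]1=[CH:6]C1`

Start with the ring of five reacting atoms at the saddle point, C2, N4, N9, C5 and C6, in this step: `CC[CH:2]=[N+:4]=[N-:9].C[C:5]1=[CH:6]C1>>CC[C@H:2]1[N:4]=[N:9][C@@:5]2(C)C[C@@H:6]12`. On the left stands `CC[CH:2]=[N+:4]=[N-:9]`, a diazo compound. Its reacting part is a chain of three atoms, C2, N4 and N9. C2 carries an ethyl group and one hydrogen, N4 bears the formal positive charge, and N9, the chain end, bears the formal negative charge. On the right stands `C[C:5]1=[CH:6]C1`, a cyclopropene: a three-membered carbon ring with its double bond between C5 and C6. C5 carries a methyl group, C6 carries one hydrogen, and the third ring atom is an unlabelled methylene carbon.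

Now read across the arrow. The two ends of the chain go to the two ends of the double bond: C2 goes to C6, and N9 goes to C5. So C2-C6 forms and N9-C5 forms, in the same step. C2-N4 drops to a single bond, and C6-C5 drops to a single bond. N4-N9 is drawn as a double bond on both sides of the arrow. Nothing leaves, and every atom of the two partners stands in `CC[C@H:2]1[N:4]=[N:9][C@@:5]2(C)C[C@@H:6]12`. That product is bicyclic: a five-membered ring running C2, N4, N9, C5, C6 and back to C2, with the nitrogen-nitrogen double bond inside it, shares the edge between C5 and C6 with the three-membered ring. C2, C5 and C6 each have four single bonds as drawn, and all three are drawn as stereocentres. N4 and N9 are neutral as drawn, so the formal charges of the chain are gone.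

How high is the saddle point over the complex of the two partners?

Energies are electronic, at B3LYP-D3(BJ)/def2-SVP; the barrier is counted from the complex of the two partners; each number in a solvent rests on single points at the gas-phase geometries and is set against the gas phase; 0.5 kcal/mol or less counts as about the same. For this step the calculation finds a barrier of 10.6 kcal/mol in the gas phase. Acetonitrile leaves the barrier unchanged to the tenth of a kcal/mol in the conductor-like model and raises it by 0.2 kcal/mol in SMD: both count as about the same as in the gas phase. Toluene leaves the barrier unchanged to the tenth of a kcal/mol in the conductor-like model and raises it by 0.4 kcal/mol in SMD: both count as about the same as in the gas phase. In the conductor-like model the barrier comes out about the same in acetonitrile and in toluene: 0.0 kcal/mol apart. The charges are IAO charges. The labelled atoms are, as drawn, the diazo carbon C2, the two nitrogens N4 and N9, and the ring carbons C5 and C6; at them C2-C6 forms, N9-C5 forms, C2-N4 drops to a single bond and C6-C5 drops to a single bond. Signs aside, the labelled atoms bear 0.25 e less charge at the transition state than at the reactant end of the path. Take 100 steps computed alike whose labelled atoms bear over 0.10 e less charge, signs aside, at the transition state: acetonitrile in the conductor-like model lowers the barrier in 31 of them, leaves it about the same in 36 and raises it in 33; this step is among the 36 with about the same barrier; in SMD acetonitrile leaves this step's barrier about the same.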